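I begin with what the forecaster thought on seeing these structures: `C([C@H](N(C(=O)[CH2:8][Cl:4])C(=C(C)C)c1ccccc1)C)C.C[S-:1]>>[C@H](CC)(C)N(C(c1ccccc1)=C(C)C)C([CH2:8][S:1]C)=O.[Cl-:4]`.

The step is a displacement of chloride from a chloroacetamide by a thiolate.

In the reactant C8 carries the chlorine and stands next to the amide carbonyl. In the product C8 carries the sulfur with its methyl group, and chloride stands alone.

The forecaster reasoned that the sulfur S1 would attack C8 from the back and expel chloride. It reasoned that a localized charge on sulfur would be strongly driven to react. The forecaster judged chloride a decent leaving group and expected a clearly exothermic step. The forecaster thought the carbonyl would help. Its low-lying antibonding orbital should mix with the breaking bond, and its dipole should stabilize the charge at the transition state. An amide should be a weaker acceptor than a ketone, though. The forecaster assumed the groups on nitrogen would cost little, since C8 should be able to rotate away from them. The anion was thought to be strongly bound to the substrate, and that binding should offset part of the electronic gain. The forecaster concluded with one figure for the barrier.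

The forecaster also expected a transition state early to moderately early. The carbon-chlorine bond should be stretched there, and the forming C8-S1 bond should be long beside its length in the product. The forecaster chose one length for each bond.

I note those three figures and move on. Now I turn to the calculation.

Both energies and geometries stem from a neural network potential named OrbMol v2. Gas-phase electronic energy is meant, counted from the complex of both partners, save where noted.

I want the height of the step. The calculation yields a 4.0 kcal/mol barrier. The blind forecast of 7.0 kcal/mol for the barrier ended up 3.0 kcal/mol too high. The path was followed from a single starting conformer.

I commit to that and go to the bonds. The charges and the Wiberg bond orders are from GFN2-xTB. Now the two changing bonds. I read a C8-S1 bond order of 0.33 in the transition state beside a C8-Cl4 bond order of 0.54.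

Next, the lengths, and I take the breaking bond. The calculation pairs a C8-Cl4 distance of 1.83 Å at the path's reactant end with a C8-Cl4 length of 2.14 Å at the saddle point. The forecast of 2.23 Å for C8-Cl4 was 0.09 Å too long.

One bond remains, the one to sulfur. Here I set a C8-S1 distance of 1.81 Å at the path's product end beside C8-S1 of length 2.57 Å at the transition state. The guess of 2.52 Å for C8-S1 turned out 0.05 Å too short. The potential was trained to match ωB97M-V with def2-TZVPD.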